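The step `C[C:5](CCC#N)([CH3:1])[N+:7](=[O:8])[O-:4]>>C[C:5](CCC#N)=[CH2:1].[N:7](=[O:8])[OH:4]` forms one new bond, H1-O4, and breaks two, H1-C1 and C5-N7. As drawn, from left to right, this step is a five-centre loss of nitrous acid from a nitroalkane. In the drawing, C5 bears the nitro group through N7, two methyl groups and a cyanoethyl chain. One of the methyl carbons is C1, and H1 is one of its hydrogens. O4 is one of the two oxygens on N7, and the other is O8. The atoms H1, C1, C5, N7 and O4 thus form a chain, and the new H1-O4 bond closes it. C1-C5 rises to a double bond in the alkene. The two products are `C=C(C)CCC#N` and `O=NO`.

Is there an intermediate between reactant and products, or a single saddle point? How stretched are the three bonds at the top of the path, and on which side of the path does that point stand? The path runs in one stage, and along the path H1-C1 and H1-O4 change together. The reactant has an H1-C1 distance of 1.10 Å at the reactant end of the path and a C5-N7 distance of 1.56 Å. The finished acid has an H1-O4 distance of 0.98 Å at the product end of the path. The optimised saddle point has 1.26 Å for H1-O4 and 1.37 Å for H1-C1 and 2.27 Å for C5-N7 at the transition state.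

How far has each bond come at that point? For this measure, bond orders are Wiberg bond orders in the IAO basis and charges are IAO charges, at B3LYP-D3(BJ)/def2-SVP. H1-O4 has covered 53% of the way to its product bond order at the transition state, and H1-C1 has covered 59% of the way to its product bond order. C5-N7 has covered 76% of the way to its product bond order, and the bond order of C5-N7 at the transition state, 0.20, is smaller than that of H1-C1, 0.42. What of the bonds around the reacting hydrogen and nitrogen? The saddle point carries a C1-C5 bond order of 1.42 at the transition state and an N7-O8 bond order of 1.69. On average the three forming and breaking bonds stand at 63% of their change in bond order, and the saddle point is late.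

Where does charge shift on the way up? The nitrogen N7 carries 0.54 e on N7 at the reactant end of the path, against 0.27 e on N7 at the transition state. The migrating H1 carries 0.15 e on H1 at the reactant end of the path, against 0.28 e on H1 at the transition state.

How high is this point, and where does the step end? Unless the sentence names something else, read every energy as electronic energy at PBE0-D3(BJ)/def2-TZVP on geometries from B3LYP-D3(BJ)/def2-SVP in the gas phase and every barrier as measured from the minimum at the reactant end of the path. The climb comes out as a 42.7 kcal/mol barrier at PBE0-D3(BJ)/def2-TZVP//B3LYP-D3(BJ)/def2-SVP in the gas phase, in electronic energy, above the minimum at the reactant end of the path. The step ends with a reaction energy of 19.1 kcal/mol at PBE0-D3(BJ)/def2-TZVP//B3LYP-D3(BJ)/def2-SVP in the gas phase, in electronic energy, between the minima at the two ends of the path.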